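Note to self, start at the reacting carbons in `COC(=O)[C@@]1(CO)C[C@H:5]2[CH:4]=[CH:7][C@@H:8]1[N:3]=[N:2]2>>COC(=O)[C@@]1(CO)C[CH:5]=[CH:4][CH:7]=[CH:8]1.[N:2]#[N:3]`: C8 carries one hydrogen and is bonded to the ring carbon bearing the ester group and the hydroxymethyl group, while C5 carries one hydrogen and is bonded to a methylene carbon. The step drawn here, read from left to right, is a retro-Diels-Alder loss of dinitrogen from the bicyclic adduct of an azine and an alkene.

The reactant is a bicycle built on a six-membered carbon ring. C5 and C8 are its bridgeheads, with three links between them: C4 and C7, joined by a double bond; N2 and N3, also joined by a double bond, with N2 on C5 and N3 on C8; and the methylene carbon with the carbon bearing the two groups. The product side has two molecules. One is dinitrogen, made up of N2 and N3. The other is a ring diene with no nitrogen on it. C5-N2 breaks and N3-C8 breaks, and no bond forms between atoms that were unbonded. C5-C4 rises to a double bond, and so does C8-C7. C7-C4 drops to a single bond, and N2-N3 rises to a triple bond. C5 and C8 are stereocentres in the reactant and are stereocentres no longer in the diene.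

Reaction energies are differences between the separate, relaxed molecules of the two sides; both levels are run on one set of geometries, from B3LYP-D3(BJ)/def2-SVP; the comparison is of electronic energies in the gas phase. This step's reaction energy is -40.5 kcal/mol at B3LYP/def2-SVP and -34.6 kcal/mol at B3LYP-D3(BJ)/def2-SVP: a shift of +5.9 kcal/mol. Within the class, over 538 counted steps, the median shift is +5.4 kcal/mol, with eight of ten between +4.8 kcal/mol and +5.9 kcal/mol; this step is among those counted and lies at the upper end of that span. As to a further step of the class, the estimate of the reaction energy at B3LYP-D3(BJ)/def2-SVP is the value at B3LYP/def2-SVP plus 5.4 kcal/mol, with a margin of 0.6 kcal/mol (how far that span reaches from its median); such a margin covers the move from one level to the other and says nothing of the error left at the second. On this step: -40.5 kcal/mol plus 5.4 kcal/mol gives -35.1 kcal/mol; at B3LYP-D3(BJ)/def2-SVP the calculation gives -34.6 kcal/mol; the difference, 0.5 kcal/mol, is inside the margin.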